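How high is the barrier when the ring pair in this molecule swings through the plane? Here is the drawing, and start and end look alike in it: `C=C[CH2:4][n:7]1c(=S)[nH][n:1][c:5]1-[c:2]1[c:6](-c2ccc(OC)c[cH:3]2)nn(-c2ccccc2)[cH:9]1`. No bond forms or breaks along the way, and the whole path is a change of shape. A neural network potential named OrbMol v2 produced the energies and structures.

Read the left half first. It is a triazole ring, with a thione carbon between N7 and the ring nitrogen that carries hydrogen. N1 sits beside that nitrogen, and C5 closes the ring. An allyl group hangs from N7, with H4 on its carbon attached to the ring. C5-C2 links this ring to a pyrazole ring, where C9 stands next to the nitrogen bearing a phenyl ring. The aryl ring on C6 carries a methoxy group opposite its link, and H3 sits on that aryl ring beside the link. C5-C2 is the part that moves. The motion is the passage of two linked aromatic rings through a common plane. Next to the axis, N7 bears a methylene carbon, N1 is bare, C6 bears an aryl ring and C9 bears a hydrogen.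

Those neighbours set the questions. How far out of the plane do the rings sit at each stage? Does the linking bond stretch, and does the angle at C5 open? Which atoms meet on each edge? Does the molecule finish level with its start? In the flat form N7 lines up with C9, and N1 with C6. A second flat form, N7 beside C6, was left out.

Now the shape along the path. At the transition state the twist about C5-C2 comes to 5°; it is about 60° before the turn and about 75° after the turn. At the saddle point the torsion angle N7-C5-C2-C6 comes to 178°. C5-C2 stays at 1.46 Å throughout. At the transition state the angle N1-C5-C2 comes to 123°; it is 125° before the turn and 126° after the turn.

Now the edges. On the edge where N7 faces C9, the closest contact at the transition state is H4···H9 at 2.09 Å. On the edge where N1 faces C6, the closest contact at the transition state is N1···H3 at 2.75 Å.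

The energies come last. Values are gas-phase electronic energy, counted from the first minimum. The turn climbs a barrier of 5.7 kcal/mol. The path started from one initial conformer. Counted from the start, the final form is 2.5 kcal/mol higher. The potential mimics ωB97M-V with def2-TZVPD. The ledger closes with 3.2 kcal/mol for the reverse step.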